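`C[C:8]([CH3:2])=[CH:3]/[C:6](C)=[N:4]/CC#N`

A: Look at the groups first. C2 is a methyl carbon on C8, and C8 carries a second methyl group and a double bond to C3. C6 bears a methyl group and a double bond to N4, and N4 carries the cyanomethyl group. The reaction as drawn is `C[C:8]([CH3:2])=[CH:3]/[C:6](C)=[N:4]/CC#N>>C[C:8](=[CH2:2])/[CH:3]=[C:6](/C)[NH:4]CC#N`.

B: Which bonds must change?

A: H2-N4 forms and H2-C2 breaks. C2-C8 rises to a double bond. C3-C6 rises to a double bond. C8-C3 drops to a single bond. C6-N4 drops to a single bond.

A: The step drawn here, read from left to right, is a [1,5] sigmatropic shift of hydrogen from a methyl group, cis to the imine carbon and facing the lone pair of nitrogen, to the nitrogen of a 1-azadiene, giving a dienamine.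

B: How high would one expect the barrier to be from the structures alone?

A: The forecaster reasoned that the methyl bond at C2 would be costly to loosen. It thought that the lone pair on N4 would ease the transfer, but it expected the geometry of the shift to exact its price all the same.

B: And the course of the step?

A: The forecaster pictured H2 roughly midway between C2 and N4 at the saddle, so the two bond changes should run together. Reactant and product should lie close in energy, and that should place the transition state near the middle of the path. A single saddle with no intermediate would mean a path in one stage.

B: Now the calculation.

A: The setting, unless another is named: electronic energy, B3LYP-D3(BJ)/def2-SVP, the gas phase, with a barrier measured from the minimum at the reactant end of the path. By bond order is meant the Wiberg bond order in the IAO basis.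

B: Where do H2-C2 and H2-N4 stand at the opening of the stretch?

A: 5% of the way along the stretch of the path in which the bonds change, the electronic energy at B3LYP-D3(BJ)/def2-SVP in the gas phase lies 8.8 kcal/mol above the minimum at the reactant end of the path; H2-N4 measures 1.91 Å (bond order 0.06), H2-C2 measures 1.10 Å (0.88).

B: Where does the transition state lie?

A: The transition state comes at 44% of the stretch of the path in which the bonds change. On the place of the saddle: the blind forecast that the transition state would be central holds: at the transition state the two forming and breaking bonds stand, on average, at 52% of their change in bond order; under 40% counts as early and over 60% as late, so it is central; the per cent of the stretch measures something else, the place on the way.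

B: How high is that point?

A: The calculation gives a barrier of 28.0 kcal/mol above the minimum at the reactant end of the path, in electronic energy at ωB97M-V/def2-TZVP//B3LYP-D3(BJ)/def2-SVP in the gas phase. The path's own barrier stands at a barrier of 23.4 kcal/mol above the minimum at the reactant end of the path, in electronic energy at B3LYP-D3(BJ)/def2-SVP in the gas phase. The blind forecast of 33.0 kcal/mol for the barrier in electronic energy above the minimum at the reactant end of the path at B3LYP-D3(BJ)/def2-SVP in the gas phase lies 9.6 kcal/mol over the calculated value.

B: Do H2-C2 and H2-N4 change in one go or in turn?

A: At the transition state, H2-C2 and H2-N4 are about equally far along. H2-N4 has made half of its change by 44% of the stretch of the path in which the bonds change, and H2-C2 has made half of its change by 43% of that stretch. Turning to the sequence: the blind forecast that the two bonds would change together along the path is left without a verdict here.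

B: And the profile as a whole?

A: The forecast that the path would run in one stage holds: the path runs in one stage.

B: Where do H2-C2 and H2-N4 stand at the close of the stretch?

A: 95% of the way along the stretch of the path in which the bonds change, the electronic energy at B3LYP-D3(BJ)/def2-SVP in the gas phase lies 9.0 kcal/mol above the minimum at the reactant end of the path; H2-N4 measures 1.02 Å (bond order 0.82), H2-C2 measures 1.91 Å (0.06). At 95% of that stretch the path is not yet at its end: the energy there lies 7.1 kcal/mol above the minimum at the product end of the path. Next comes a reaction energy of 1.9 kcal/mol between the minima at the two ends of the path, in electronic energy at B3LYP-D3(BJ)/def2-SVP in the gas phase.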